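In the reactant `C/[CH:4]=[C:3](/C)[O:7][C:9](N)=O`, a carbon-carbon double bond joins C3 and C4. C4 bears a methyl group and one hydrogen, while C3 bears a methyl group and the oxygen O7. O7 links C3 to C9, the carbon of a carbamate group; C9 is bonded to two oxygens and a nitrogen, with a carbonyl oxygen and an amino group as its other substituents. The product as drawn is `C[CH:4]([C:9](N)=O)[C:3](C)=[O:7]`. What changes in this step is this: a carbon-carbon bond forms, a carbon-oxygen bond breaks, a carbon-oxygen single bond becomes a double bond and a carbon-carbon double bond becomes a single bond; the class of this step holds steps that start from one molecule, taken from a public data set and computed anew, that share one pattern of such changes with it. The sorting looks at the changing bonds and at which of them share an atom, at nothing beyond in the molecule; the members hold up to 10 non-hydrogen atoms.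

Reactant and product are isomers. In the reactant, C4 and C9 are three bonds apart, along a path through C3 and O7. The reacting atoms are C3, C4, O7 and C9, and at the saddle point they form a ring of four atoms. C9-C4 forms between the carbamate carbon and the alkene carbon that bears the hydrogen, and C9-O7 breaks. C3-O7 rises to a double bond, and C3-C4 drops to a single bond. What is new in the product is a ketone at C3 and a primary amide at C9, both attached to C4, which now bears a methyl group, one hydrogen, C3 and C9.

One level throughout, B3LYP-D3(BJ)/def2-SVP, gas phase, geometries and harmonic frequencies included; in this class one molecule passes through the saddle point; each barrier is taken from the minimum at the reactant end of the path. At absolute zero the vibrations still hold energy, the zero-point energy; its change up to the saddle point corrects the electronic barrier. The electronic barrier of this step, 63.1 kcal/mol, becomes 61.2 kcal/mol with zero-point energy: the correction amounts to -1.9 kcal/mol. Counted over 79 of the class's steps, the correction has a median of -2.3 kcal/mol; the middle four fifths reach from -3.1 kcal/mol to -1.4 kcal/mol; the step told here lies inside that range. To estimate a further step of this class, take 2.3 kcal/mol off its electronic barrier and expect to be within 0.9 kcal/mol, as for at least four in five counted steps. Here: 60.8 kcal/mol with the median correction, 61.2 kcal/mol by the calculation: 0.4 kcal/mol apart, inside the margin.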